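Which bonds change in `C[CH2:1][CH:7]=O.N/[CH:3]=[CH:2]\O>>C[CH2:1][CH:3](N)[CH:2](O)[CH:7]=O`, and how much does the barrier of this step depend on the kind of calculation?

Start with the two molecules as drawn, and with what sits on or next to their reacting atoms. The molecule `C[CH2:1][CH:7]=O` is propanal, a three-carbon aldehyde. Its formyl carbon C7 carries one hydrogen and a doubly bonded oxygen, and it is joined to C1, a methylene carbon that carries two hydrogens and a methyl group. The partner `N/[CH:3]=[CH:2]\O` is a two-carbon alkene with a different group on each end. C3 carries an amino group and one hydrogen, C2 carries a hydroxyl group and one hydrogen, and the amino and hydroxyl groups are drawn cis across the double bond between C3 and C2.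

Steps of two public data sets, computed anew, with the same pattern of forming, breaking and order-changing bonds between the same elements make up its class.

Now read across the arrow. Four atoms take part: C1 and C7 from the aldehyde, C2 and C3 from the alkene. In this one step the bond C7-C1 breaks, which cuts the aldehyde between its formyl carbon and its methylene carbon. Two new bonds form, C7-C2 and C3-C1, and C3-C2 drops to a single bond. No hydrogen changes its place, and the oxygen on C7 stays doubly bonded to it. At the saddle point the reacting atoms form a ring of four atoms, running through C1, C7, C2 and C3. The product is an open chain in which the alkene carbons have been set between the two halves of the aldehyde: C2 now bears the formyl group beside its hydroxyl group, and C3 bears an ethyl group beside its amino group.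

Geometries from B3LYP-D3(BJ)/def2-SVP; on them electronic energies in the gas phase, barriers from the separated molecules.

At B3LYP/def2-SVP this step's barrier is 48.4 kcal/mol, at B3LYP-D3(BJ)/def2-SVP 41.9 kcal/mol: a move by -6.5 kcal/mol.

Among the 189 steps of its class computed alike the median move is -7.1 kcal/mol; between -8.6 kcal/mol and -5.6 kcal/mol lie eight of ten: this step lies inside that span.

A next step of this class computed alike: its barrier at B3LYP/def2-SVP plus the class's median, give or take 1.5 kcal/mol, is what to expect at B3LYP-D3(BJ)/def2-SVP: it held in eight of ten or more of these steps.

For this step too the sum came within the allowance: 41.3 kcal/mol, 0.6 kcal/mol from its barrier at B3LYP-D3(BJ)/def2-SVP; with nothing added the two barriers lie 6.5 kcal/mol apart; this step is one of the 189 steps counted.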